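What sits on the atoms that react? Start with one member as drawn, the methoxymethyl one: `COC[N:1]=[N+:6]=[N-:8].COC(=O)OC[C:2]#[CH:4]>>COC[n:1]1[n:6][n:8][c:2](COC(=O)OC)[cH:4]1`. N1, the substituted end of the azide, carries the methoxymethyl group. N8 stands at the other end of the azide and carries no group, and N6 sits between them. In the alkyne `[CH:4]#[C:2]COC(=O)OC`, C4 is the end carbon and bears a hydrogen, while C2 bears a methylene group that links to the carbonate. Two bonds form, N1-C4 and N8-C2. The product `COCn1cc(COC(=O)OC)nn1` is a ring of five atoms.

What differs from member to member? The alkyne is the same in all five, and what varies is the group on N1, right beside the forming N1-C4 bond. Four azides put a saturated carbon on N1: `COC[N:1]=[N+:6]=[N-:8]`, `C=CC[N:1]=[N+:6]=[N-:8]`, `CC[N:1]=[N+:6]=[N-:8]` and `C[N:1]=[N+:6]=[N-:8]`, in the methoxymethyl, allyl, ethyl and methyl members. In the methyl member that carbon bears hydrogens alone. In the ethyl member it bears a further methyl group, in the allyl member a carbon-carbon double bond, and in the methoxymethyl member an oxygen. The vinyl member stands apart as drawn: in `C=C[N:1]=[N+:6]=[N-:8]`, N1 is bonded directly to a carbon of a carbon-carbon double bond.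

What might these drawings lead one to guess? From the structures alone, one would expect the barriers to rise from vinyl through methyl, ethyl and allyl to methoxymethyl. The forecaster reasoned that the carbonate would leave the alkyne mildly electron-poor, with the azide as the nucleophilic partner. It reasoned that a vinyl group in conjugation with the azide would raise its filled orbital and lower its empty one, and that both orbital interactions would improve. It expected the methyl group next because the smallest group would leave the approach to C4 least encumbered. The forecaster judged that ethyl would add a little size with essentially the same donation. It thought that the double bond of allyl would pull slightly on the methylene and weaken donation marginally. The forecaster expected methoxymethyl to have the highest barrier because its oxygen would lower the azide's filled orbital and weaken the push toward the alkyne.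

Before any barrier can be weighed, its terms have to be fixed: unless something else is named, an energy here is an electronic energy at ωB97M-V/def2-TZVP on geometries from B3LYP-D3(BJ)/def2-SVP in the gas phase and a barrier is counted from the separated molecules. As to the sequence of the five barriers, the blind forecast that the barriers would rise in the order the vinyl member, the methyl member, the ethyl member, the allyl member and the methoxymethyl member does not hold: in rising order of the barrier in electronic energy above the separated molecules at ωB97M-V/def2-TZVP//B3LYP-D3(BJ)/def2-SVP in the gas phase: the methoxymethyl member, 16.9 kcal/mol, and the allyl member, 17.0 kcal/mol, and the ethyl member, 17.0 kcal/mol, and the methyl member, 17.4 kcal/mol, about the same; the vinyl member, 18.7 kcal/mol.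

How wide is the whole window? The calculation puts it at a range of 1.8 kcal/mol between the lowest and the highest value of the barrier in electronic energy above the separated molecules at ωB97M-V/def2-TZVP//B3LYP-D3(BJ)/def2-SVP in the gas phase in the series. A sceptic will ask what the geometry method says by itself. Its energies span a range of 1.4 kcal/mol between the lowest and the highest value of the barrier in electronic energy above the separated molecules at B3LYP-D3(BJ)/def2-SVP in the gas phase in the series. Within that span stands a barrier for the methoxymethyl member of 11.2 kcal/mol in electronic energy above the separated molecules at B3LYP-D3(BJ)/def2-SVP in the gas phase. Beside it stands a barrier for the vinyl member of 12.5 kcal/mol in electronic energy above the separated molecules at B3LYP-D3(BJ)/def2-SVP in the gas phase.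

Now the overall step: how much energy does the ring closure release in each case? The calculation arrives at a reaction energy of -78.5 kcal/mol in electronic energy between the separate, relaxed molecules of the two sides at ωB97M-V/def2-TZVP//B3LYP-D3(BJ)/def2-SVP in the gas phase for the methoxymethyl member. Next stands a reaction energy of -79.1 kcal/mol in electronic energy between the separate, relaxed molecules of the two sides at ωB97M-V/def2-TZVP//B3LYP-D3(BJ)/def2-SVP in the gas phase for the allyl member. The two plainest saturated groups come next, with a reaction energy of -79.7 kcal/mol in electronic energy between the separate, relaxed molecules of the two sides at ωB97M-V/def2-TZVP//B3LYP-D3(BJ)/def2-SVP in the gas phase for the ethyl member. Then there is a reaction energy of -79.5 kcal/mol in electronic energy between the separate, relaxed molecules of the two sides at ωB97M-V/def2-TZVP//B3LYP-D3(BJ)/def2-SVP in the gas phase for the methyl member. With the double bond directly on N1, the figure is a reaction energy of -75.9 kcal/mol in electronic energy between the separate, relaxed molecules of the two sides at ωB97M-V/def2-TZVP//B3LYP-D3(BJ)/def2-SVP in the gas phase for the vinyl member.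

What about the geometry of the saddle point itself? How far apart are the atoms of each new bond there? For the bond at the substituted nitrogen, in rising order of the length of N1-C4 at the transition state: the ethyl member, 2.14 Å, and the methoxymethyl member, 2.14 Å, and the allyl member, 2.15 Å, and the methyl member, 2.15 Å, about the same; the vinyl member, 2.19 Å. For the bond at the terminal nitrogen, in rising order of the length of N8-C2 at the transition state: the vinyl member, 2.18 Å; the allyl member, 2.23 Å, and the methyl member, 2.23 Å, and the methoxymethyl member, 2.24 Å, and the ethyl member, 2.25 Å, about the same. Within one member, the two distances can be set against each other. N1-C4 at the transition state of the vinyl member, 2.19 Å, and N8-C2, 2.18 Å, are about the same. N1-C4 at the transition state of the methoxymethyl member, 2.14 Å, is shorter than N8-C2, 2.24 Å.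

Can a distance stand in for the bond itself? A second measure of each new bond comes from its order: bond orders are Wiberg bond orders in the IAO basis, at B3LYP-D3(BJ)/def2-SVP. Along the path as a whole, the transition state is early in all five members. Take the methoxymethyl member again, where the two distances differ: N1-C4 has covered 24% of the way to its product bond order at the transition state of the methoxymethyl member, and N8-C2 has covered 20% of the way to its product bond order. N1-C4 and N8-C2 are about equally far along at the transition state of the methoxymethyl member. And the vinyl member, with its pair of matching distances? There, N1-C4 has covered 22% of the way to its product bond order at the transition state of the vinyl member, and N8-C2 has covered 22% of the way to its product bond order. N1-C4 and N8-C2 are about equally far along at the transition state of the vinyl member.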